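The groups to look at in `C/N=[C:7](/N)[C:1](=[O:6])[C:4]#N>>[O+:6]#[C-:1].C/N=[C:7](/N)[C:4]#N` are the ones around a carbonyl carbon that has a carbon neighbour on each side. The class of this step gathers steps that start from one molecule, drawn from two public data sets and recomputed alike, in each of which, as here, a carbon-carbon bond forms, two carbon-carbon bonds break and a carbon-oxygen double bond becomes a triple bond. In the steps of one class the same bonds change and the same ones share an atom; the members have at most 10 non-hydrogen atoms.

The starting molecule is an open chain with no formal charge anywhere in the drawing. C1 is the carbonyl carbon, joined to O6 by a double bond. On one side it holds C4, the carbon of a cyano group. On the other side it holds C7, which bears two nitrogens: one carries a methyl group and is joined to C7 by a double bond, and the other is an amino group joined by a single bond. None of these three carbons bears a hydrogen. In the step, the C7-C1 bond breaks and the C1-C4 bond breaks, both of them single bonds as drawn. The C7-C4 bond forms in the same step, and the C1-O6 bond rises to a triple bond. At the saddle point three of the four labelled atoms form a ring, and the other labelled atom lies outside it. Two molecules come out of one. The first is carbon monoxide, drawn with a negative charge on C1 and a positive charge on O6. The second has the cyano group bonded directly to C7, where the carbonyl carbon stood.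

Both barriers are electronic energies in the gas phase, counted from the minimum at the reactant end of the path, on geometries from B3LYP-D3(BJ)/def2-SVP. At B3LYP-D3(BJ)/def2-SVP this step's barrier is 69.4 kcal/mol, at ωB97M-V/def2-TZVP 70.1 kcal/mol: a move by +0.7 kcal/mol. Over 37 steps of the class, computed alike, that change has a median of +1.0 kcal/mol; its middle eight tenths run from -2.5 kcal/mol to +5.0 kcal/mol: this step lies inside that span. Here the allowance outweighs the class's median move, +1.0 kcal/mol; for a next step computed alike expect the barrier at ωB97M-V/def2-TZVP within 4.0 kcal/mol of its barrier at B3LYP-D3(BJ)/def2-SVP plus the class's median: of the steps counted, eight of ten or more bear that out. If nothing is added, this step's barrier at B3LYP-D3(BJ)/def2-SVP is 0.7 kcal/mol off the one at ωB97M-V/def2-TZVP; the class's median added gives a sum of 70.4 kcal/mol, 0.3 kcal/mol away: within the allowance. This step is one of the 37 steps counted.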